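`CC/[CH:6]=[CH:8]/[C:9](C)=[CH2:1].O=[N+]([O-])[CH:3]=[CH2:2]`

One molecule carries an ethyl group on C6 and a methyl group on C9, next to the methylene end C1, and C8 between C6 and C9 bears only hydrogen. The other molecule carries a nitro group on C3, next to its methylene end C2. The step as drawn is `CC/[CH:6]=[CH:8]/[C:9](C)=[CH2:1].O=[N+]([O-])[CH:3]=[CH2:2]>>CC[C@H:6]1[CH:8]=[C:9](C)[CH2:1][C@H:3]([N+](=O)[O-])[CH2:2]1`.

The step drawn here, read from left to right, is a Diels-Alder reaction.

Which bonds have to change? C1-C3 forms and C6-C2 forms, so a six-membered ring closes in the product. Each of C1-C9, C8-C6 and C3-C2 drops to a single bond, and C9-C8 rises to a double bond. The ring carries the ethyl group on C6, the methyl group on C9 and the nitro group on C3.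

Where were the structures found? The saddle point and the minima on both sides were optimised at B3LYP-D3(BJ)/def2-SVP, and every other level named below is a single point on those geometries. At the saddle point the reacting atoms form a ring of six atoms, and its shape is exo.

How high is the barrier at the geometry's own level, and how far does that number differ at other levels? Unless the sentence names something else, read every energy as electronic energy at B3LYP-D3(BJ)/def2-SVP in the gas phase and every barrier as measured from the separated molecules. For the climb to the saddle point the calculation finds a barrier of 8.9 kcal/mol at B3LYP-D3(BJ)/def2-SVP in the gas phase, in electronic energy, above the separated molecules. The step as a whole comes with a -49.3 kcal/mol reaction energy at B3LYP-D3(BJ)/def2-SVP in the gas phase, in electronic energy, between the separate, relaxed molecules of the two sides.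

What does another functional give with the same basis set? The calculation has a barrier of 7.1 kcal/mol at PBE0-D3(BJ)/def2-SVP//B3LYP-D3(BJ)/def2-SVP in the gas phase, in electronic energy, above the separated molecules. With B3LYP-D3(BJ)/def2-SVP as the reference, PBE0-D3(BJ)/def2-SVP//B3LYP-D3(BJ)/def2-SVP gives a barrier, counted from the separated molecules, that is 1.8 kcal/mol lower, in electronic energy in the gas phase. Beside that barrier stands a -59.2 kcal/mol reaction energy at PBE0-D3(BJ)/def2-SVP//B3LYP-D3(BJ)/def2-SVP in the gas phase, in electronic energy, between the separate, relaxed molecules of the two sides.

And that functional with another basis set, PBE0-D3(BJ)/def2-TZVP? Here the saddle point has a barrier of 9.9 kcal/mol at PBE0-D3(BJ)/def2-TZVP//B3LYP-D3(BJ)/def2-SVP in the gas phase, in electronic energy, above the separated molecules. The step as a whole comes with a -52.9 kcal/mol reaction energy at PBE0-D3(BJ)/def2-TZVP//B3LYP-D3(BJ)/def2-SVP in the gas phase, in electronic energy, between the separate, relaxed molecules of the two sides.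

What of ωB97X-D/def2-SVP, a third functional on the basis set of the geometries? The calculation arrives at a barrier of 13.1 kcal/mol at ωB97X-D/def2-SVP//B3LYP-D3(BJ)/def2-SVP in the gas phase, in electronic energy, above the separated molecules. With B3LYP-D3(BJ)/def2-SVP as the reference, ωB97X-D/def2-SVP//B3LYP-D3(BJ)/def2-SVP gives a barrier, counted from the separated molecules, that is 4.2 kcal/mol higher, in electronic energy in the gas phase. The overall step carries a -57.1 kcal/mol reaction energy at ωB97X-D/def2-SVP//B3LYP-D3(BJ)/def2-SVP in the gas phase, in electronic energy, between the separate, relaxed molecules of the two sides.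

Which numbers belong to that functional with another basis set, ωB97X-D/6-311+G(d,p)? The saddle point stands at a barrier of 14.8 kcal/mol at ωB97X-D/6-311+G(d,p)//B3LYP-D3(BJ)/def2-SVP in the gas phase, in electronic energy, above the separated molecules. With B3LYP-D3(BJ)/def2-SVP as the reference, ωB97X-D/6-311+G(d,p)//B3LYP-D3(BJ)/def2-SVP gives a barrier, counted from the separated molecules, that is 5.9 kcal/mol higher, in electronic energy in the gas phase. Beside that barrier stands a -52.3 kcal/mol reaction energy at ωB97X-D/6-311+G(d,p)//B3LYP-D3(BJ)/def2-SVP in the gas phase, in electronic energy, between the separate, relaxed molecules of the two sides.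

One level remains: what does ωB97M-V/def2-TZVP give? The calculation has a barrier of 16.0 kcal/mol at ωB97M-V/def2-TZVP//B3LYP-D3(BJ)/def2-SVP in the gas phase, in electronic energy, above the separated molecules. With B3LYP-D3(BJ)/def2-SVP as the reference, ωB97M-V/def2-TZVP//B3LYP-D3(BJ)/def2-SVP gives a barrier, counted from the separated molecules, that is 7.1 kcal/mol higher, in electronic energy in the gas phase. The step as a whole comes with a -50.1 kcal/mol reaction energy at ωB97M-V/def2-TZVP//B3LYP-D3(BJ)/def2-SVP in the gas phase, in electronic energy, between the separate, relaxed molecules of the two sides.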